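`C[C:2]1(C)[CH:8]=[CH:6][CH:1]=[CH:7][S:3]1>>C[C:2](C)=[CH:8]/[CH:6]=[CH:1]\[CH:7]=[S:3]`

`C[C:2]1(C)[S:3][CH:7]=[CH:1][CH:6]=[C:8]1C#N>>C[C:2](C)=[C:8](C#N)/[CH:6]=[CH:1]\[CH:7]=[S:3]`

Read from left to right, both reactions drawn here are of one class: each is a six-electron ring opening of a 2H-thiopyran, in which the bond from sulfur to the saturated ring carbon breaks, to an open-chain thiocarbonyl compound with a cis middle double bond.

The ring skeleton is common to both reactions. Each reactant is a six-membered ring of one sulfur atom and five carbon atoms, with two methyl groups on the saturated ring carbon. In the drawn ring, S3 is bonded to C2 and C7, and the carbon chain runs from C7 through C1, C6 and C8 back to C2, which bears the methyl groups. The same changes apply to both reactions. S3-C2 breaks and no new bond forms. S3-C7 rises to a double bond, C2-C8 rises to a double bond, and C6-C1 rises to a double bond, while C8-C6 drops to a single bond and C1-C7 drops to a single bond. The hydrogen member is the reaction drawn at the top, and the cyano member is the one beneath it. They differ at C8 alone, which carries a hydrogen atom in the hydrogen member and a cyano group in the cyano member. C8 is bonded directly to C2, placing the group next to an atom of the breaking bond. Each product is an open chain, with S3 doubly bonded to C7 at one end and C2 with its two methyl groups doubly bonded to C8 at the other.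

Both kinds of energy are computed on one set of geometries, optimised at B3LYP-D3(BJ)/def2-SVP, with the harmonic frequencies from there; the zero of both barriers is the reactant at its lowest located minimum; at 1.0 kcal/mol or less a gap counts as too close to call; the barriers are given at B3LYP-D3(BJ)/def2-SVP, in the gas phase, all of them; the free energies are for 298.15 K, each molecule taken as an ideal gas at 1 atm.

In electronic energy, the hydrogen member has a barrier of 22.6 kcal/mol and the cyano member one of 24.0 kcal/mol, a gap of 1.4 kcal/mol with the hydrogen member as the lower.

In free energy the barrier is 21.0 kcal/mol for the hydrogen member and 22.1 kcal/mol for the cyano member; the hydrogen member's is the lower by 1.1 kcal/mol.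

The barriers move by -1.6 kcal/mol for the hydrogen member and by -1.9 kcal/mol for the cyano member between electronic energy and free energy; the cyano member's barrier less the hydrogen member's makes a gap of +1.4 kcal/mol before the change and of +1.1 kcal/mol after, a move of 0.3 kcal/mol.

For the 263 pairs counted in this class, which 242 reactions make up, by size, the median move is 1.6 kcal/mol for a barrier and 0.2 kcal/mol for a gap, and eight gaps of ten move by 0.7 kcal/mol or less; 160 of the pairs have a gap that is called in electronic energy: in free energy the order is kept in 150 of these, turned round in none and too close to call in 10; this pair is one of those counted.

For a further pair of this class, take the gap in electronic energy as the estimate of the gap in free energy, usually to within 0.7 kcal/mol; a barrier by itself moves by 1.6 kcal/mol in the median, at least twice as far as a gap (0.2 kcal/mol); the 0.7 kcal/mol comes from the spread of the gaps' moves and says nothing of the error of the harmonic treatment.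

For this pair the gap's move is 0.3 kcal/mol: within the 0.7 kcal/mol that covers eight cases of ten; the order of the two holds, with the hydrogen member the lower in electronic energy as in free energy.

How often such an estimate holds was counted on some computed cases of the class; for further cases it may hold less often.

B3LYP-D3(BJ)/def2-SVP puts the electronic barriers too low: on the same geometries ωB97M-V/def2-TZVP gives 30.9 kcal/mol for the hydrogen member and 30.7 kcal/mol for the cyano member. By those values the two barriers are too close to rank. In free energy, by the same corrections as above, they become 29.3 kcal/mol for the hydrogen member and 28.8 kcal/mol for the cyano member, so there the two barriers are too close to rank.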